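Start with what the two paths share, and leave aside for a moment how they part. Both begin from the same pair of molecules. Take `C[N-:3][N+:7]#[C:9]c1ccc(F)cc1`: the atoms N3, N7 and C9 stand in a row, with a negative charge on N3, a positive charge on N7, a methyl group on N3 and a fluorophenyl ring on C9. Now take `CO[C:4]#[CH:8]`: a carbon-carbon triple bond joins C4, which bears the methoxy group, to C8, which bears a hydrogen. Each path ties the two ends of that row to the two ends of that triple bond, and each makes two new bonds in the same step. Each drawn product has a ring of five atoms holding N3, N7, C9, C4 and C8.

So where do the paths part? Only in which end meets which. The substituted carbon at carbon path is drawn like this: `C[N-:3][N+:7]#[C:9]c1ccc(F)cc1.CO[C:4]#[CH:8]>>CO[c:4]1[c:9](-c2ccc(F)cc2)[n:7][n:3](C)[cH:8]1`. Here C9-C4 forms and N3-C8 forms, and the methoxy carbon ends up bonded to the carbon that carries the fluorophenyl ring. The substituted carbon at nitrogen path is drawn like this: `C[N-:3][N+:7]#[C:9]c1ccc(F)cc1.CO[C:4]#[CH:8]>>CO[c:4]1[n:3](C)[n:7][c:9](-c2ccc(F)cc2)[cH:8]1`. Here C9-C8 forms and N3-C4 forms, and the methoxy carbon ends up bonded to the nitrogen that carries the methyl group.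

That leaves you with open questions. How far have the new bonds come at each transition state? How high is each barrier, counted from the same separated pair? And what tells the two transition states apart?

You need a measure of progress, and here it is this: bond orders are Wiberg bond orders in the IAO basis, at B3LYP-D3(BJ)/def2-SVP. Begin with the substituted carbon at carbon path. C9-C4 has made 16% of its change in bond order at the transition state of the substituted carbon at carbon path, and N3-C8 has made 14% of its change in bond order. Is one of the two out in front? C9-C4 and N3-C8 are about equally far along at the transition state of the substituted carbon at carbon path. Now turn to the other path, with its own pair of bonds. C9-C8 has made 17% of its change in bond order at the transition state of the substituted carbon at nitrogen path, and N3-C4 has made 12% of its change in bond order.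

Next come the heights, and for those you need the convention: the level is ωB97M-V/def2-TZVP//B3LYP-D3(BJ)/def2-SVP in the gas phase and the energies are given in electronic energy, unless something else is named; a barrier is counted from the separated molecules. What barrier does each path have? Going from the substituted carbon at carbon path to the substituted carbon at nitrogen path raises the barrier in electronic energy above the separated molecules at ωB97M-V/def2-TZVP//B3LYP-D3(BJ)/def2-SVP in the gas phase by 1.8 kcal/mol, from 6.7 kcal/mol to 8.5 kcal/mol. Set that gap beside the two paths as a verdict: the substituted carbon at carbon path is favoured over the substituted carbon at nitrogen path, of the paths computed.

What tells the transition states apart? Take one question at a time. How much of the bond making has happened at each one? The mean share of their change in bond order that the two forming bonds have made at the transition state of the substituted carbon at carbon path, 15%, and that at the transition state of the substituted carbon at nitrogen path, 14%, are about the same. Where does each transition state lie along its path? The transition state is early in both paths. And how evenly does each one build its pair of bonds? The synchronicity at the transition state of the substituted carbon at carbon path, 0.92, is larger than that at the transition state of the substituted carbon at nitrogen path, 0.85.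

Now look past the saddle points to the two drawn products. Which one lies lower in energy relative to the starting pair? The reaction energy in electronic energy between the separate, relaxed molecules of the two sides at ωB97M-V/def2-TZVP//B3LYP-D3(BJ)/def2-SVP in the gas phase on the substituted carbon at nitrogen path, -123.1 kcal/mol, is lower than that on the substituted carbon at carbon path, -118.0 kcal/mol.

Last, put the gap beside the barriers from the geometry optimisation: the barrier in electronic energy above the separated molecules at B3LYP-D3(BJ)/def2-SVP in the gas phase on the substituted carbon at carbon path, 3.1 kcal/mol, and that on the substituted carbon at nitrogen path, 3.8 kcal/mol, are about the same.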